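Notes to self on one step: forecast, then calculation. On seeing the structures, the forecaster thought of a three-atom dipole inserting into an unactivated carbon-hydrogen bond of ethane. Partner A is `[H]/[N:1]=[O+:4]\[CH-:9]C`, which bears N1, O4 and C9, and partner B is `C[CH3:3]`, which bears C3 and H3. Reading the drawing: N1 carries one hydrogen and a double bond to O4, O4 bears a formal positive charge, and C9 bears a formal negative charge plus a methyl group. C3 carries a methyl group too. C9-C3 forms, N1-H3 forms and C3-H3 breaks, so two bonds form and one breaks. In the product O4 links C9 to N1, C9 holds C3, and N1 carries two hydrogens, one of them the former H3. The drawn charges are gone there.

The forecaster pictured H3 leaving C3 as a proton bound for the basic N1. It expected C9, formally a carbanion, to close onto C3, mistakenly taking that carbon to be left electron-poor, though losing a proton would leave it electron-rich. The forecaster reasoned that the hydrogen would have to be largely transferred at the moment the carbon-carbon bond was substantially formed. From that, it concluded that the transition state would be central, neither early nor late. The hydrogen should then be shared almost equally between C3 and N1. The forecaster expected C3-H3 to be stretched slightly past N1-H3 at that point.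

For the barrier, the forecaster argued from two sides. It thought the dipole a reactive, high-energy isomer of a hydroxylamine, which should hold the cost under that of a neutral hydrocarbon insertion. Against that, ethane should offer neither an acidic hydrogen nor an electrophilic carbon. Breaking a plain alkane carbon-hydrogen bond in a cyclic array with poor overlap should be intrinsically costly. The forecaster concluded that this cost would outweigh the help from the dipole.

On to the calculation. In it, the path has a single stage. The new carbon-carbon contact comes with a C9-C3 distance of 2.36 Å at the transition state, and the product end of the path brings a C9-C3 distance of 1.54 Å at the product end of the path. The hydrogen in flight is the part to look at next. On the ethane side the path opens with a C3-H3 distance of 1.10 Å at the reactant end of the path, and the optimised transition state has a C3-H3 distance of 1.33 Å at the transition state. The forecast of 1.38 Å for C3-H3 is 0.05 Å longer than the calculated value and counts as a hit. On the nitrogen side the product end of the path has an N1-H3 distance of 1.03 Å at the product end of the path, set against an N1-H3 distance of 1.39 Å at the transition state. For this second bond to H3, the forecast of 1.30 Å for N1-H3 is 0.09 Å shorter than the calculated value and counts as a hit. Still, the guess that C3-H3 would be stretched slightly past N1-H3 does not hold: N1-H3 is the longer at the transition state.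

Lengths alone leave the electronic side open. By bond order is meant the Wiberg bond order in the IAO basis, by charge the IAO charge, at B3LYP-D3(BJ)/def2-SVP. The calculation has a C9-C3 bond order of 0.34 at the transition state, an N1-H3 bond order of 0.41 and a C3-H3 bond order of 0.53. The drawing has a plain single bond between C9 and O4 on both sides. The calculation assigns that bond a C9-O4 bond order of 1.29.

How far have the bonds come? For the forming carbon-carbon bond, C9-C3 has covered 34% of the way to its product bond order. Then the two bonds to H3: N1-H3 has covered 44% of the way to its product bond order, and C3-H3 has covered 44% of the way to its product bond order. C3-H3 and N1-H3 are about equally far along at the transition state. The three forming and breaking bonds have made 41% of their change in bond order on average at the transition state, with a synchronicity of 0.91 at the transition state. On the look of the transition state, the blind forecast that the transition state would be central holds: the saddle point is central.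

Now the energy, which the structures alone leave open. What follows is electronic energy at ωB97M-V/def2-TZVP on geometries from B3LYP-D3(BJ)/def2-SVP in the gas phase wherever nothing else is named, with each barrier counted from the complex of the two partners. Reshaping the partners costs energy on both sides: the electronic distortion energy of partner A at B3LYP-D3(BJ)/def2-SVP in the gas phase, 24.8 kcal/mol, is larger than that of partner B, 23.4 kcal/mol. Once distorted, the partners meet with an electronic interaction energy of -24.9 kcal/mol between the two distorted partners at the transition state at B3LYP-D3(BJ)/def2-SVP in the gas phase. Over the step as a whole the calculation arrives at a reaction energy in electronic energy between the minima at the two ends of the path at ωB97M-V/def2-TZVP//B3LYP-D3(BJ)/def2-SVP in the gas phase that comes to -61.0 kcal/mol.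

Last comes the climb itself. With the saddle point and the minima on both sides kept as optimised at B3LYP-D3(BJ)/def2-SVP, the barrier in electronic energy above the complex of the two partners in the gas phase comes to 25.4 kcal/mol at B3LYP-D3(BJ)/def2-SVP, 24.7 kcal/mol at M06-2X/def2-TZVP and 24.0 kcal/mol at ωB97M-V/def2-TZVP. The blind forecast of 48.0 kcal/mol for the barrier in electronic energy above the complex of the two partners at ωB97M-V/def2-TZVP//B3LYP-D3(BJ)/def2-SVP in the gas phase lies 24.0 kcal/mol over the calculated value.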